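At the reactant end of the path stand the two partners, drawn here with the step that joins them: `C/[N:7]=[N+:5](\C)[N-:2]c1cccc(F)c1.C[C:9]#[CH:6]>>C[N:7]1[N:5](C)[N:2](c2cccc(F)c2)[C:9](C)=[CH:6]1`

One partner is an open chain of three nitrogens. N7 carries a methyl group and is double-bonded to N5. N5 carries a second methyl group and a formal positive charge. N2 carries a formal negative charge and a phenyl ring with fluorine in the meta position. The other partner is an alkyne: C6 carries a hydrogen, C9 carries a methyl group, and a triple bond joins the two carbons.

The step drawn here, read from left to right, is a 1,3-dipolar cycloaddition of an azimine to an alkyne.

Reading across the arrow, N7-C6 forms and N2-C9 forms, and these two new bonds tie the ends of the nitrogen chain to the two alkyne carbons. The product holds a ring of five atoms: three nitrogens in a row and two carbons. N7-N5 drops to a single bond, and C6-C9, triple in the alkyne, is a double bond in the product. The methyl groups stay on N7, N5 and C9, the aryl ring stays on N2, and C6 keeps its hydrogen.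

What is open is where the transition state lies, how the two new bonds look there, and how high it stands. Two conventions come in here. Energies are given in electronic energy at B3LYP-D3(BJ)/def2-SVP in the gas phase, unless something else is named, and a barrier is counted from the complex of the two partners. Throughout, the bond orders are of Wiberg's kind, in the IAO basis.

Where on the path does the transition state lie? The transition state comes at 44% of the stretch of the path in which the bonds change. Judged by how far the bond changes have come, the transition state is early.

How long are N7-C6 and N2-C9 at that saddle point, and what bond orders do they carry? 44% into the stretch of the path in which the bonds change, the electronic energy at B3LYP-D3(BJ)/def2-SVP in the gas phase stands at 21.8 kcal/mol above the complex of the two partners; N7-C6 is 2.01 Å long (bond order 0.41), N2-C9 is 2.24 Å long (0.30).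

How high does this transition state stand? The calculation gives a barrier in electronic energy above the complex of the two partners at B3LYP-D3(BJ)/def2-SVP in the gas phase that comes to 21.8 kcal/mol. Beside it stands a barrier in electronic energy above the complex of the two partners at ωB97M-V/def2-TZVP//B3LYP-D3(BJ)/def2-SVP in the gas phase that comes to 24.4 kcal/mol. The path runs in one stage.

Beyond the saddle point the atoms to watch are still N7, C6, N2 and C9. What lengths and bond orders do N7-C6 and N2-C9 reach near the close of the stretch? 96% into the stretch of the path in which the bonds change, the electronic energy at B3LYP-D3(BJ)/def2-SVP in the gas phase stands at 22.0 kcal/mol below the complex of the two partners; N7-C6 is 1.46 Å long (bond order 1.05), N2-C9 is 1.64 Å long (0.90). The point at 96% of that stretch is not the path's end: its energy stands 25.3 kcal/mol above the minimum at the product end of the path. The step has a reaction energy of -47.3 kcal/mol in electronic energy between the minima at the two ends of the path at B3LYP-D3(BJ)/def2-SVP in the gas phase.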